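`Cl[C:2]#[N+:1][N-:6]c1ccccc1.CC(=O)[C:7]#[CH:3]`

The ring in which the bonds change has five atoms: C2, N1, N6, C7 and C3. A sceptic starts by checking them against the drawing: `Cl[C:2]#[N+:1][N-:6]c1ccccc1.CC(=O)[C:7]#[CH:3]>>CC(=O)[c:7]1[n:6](-c2ccccc2)[n:1][c:2](Cl)[cH:3]1`. As drawn, from left to right, this step is a 1,3-dipolar cycloaddition of a nitrile imine to an alkyne.

Read the left side atom by atom. C2 carries the chlorine and is triply bonded to N1; N1 bears a formal positive charge and is joined to N6, which bears a formal negative charge and carries the phenyl ring. In the second molecule C3 carries a hydrogen and is triply bonded to C7, and C7 carries the acetyl group. On the right both formal charges are gone. C3 now stands bonded to C2, and C7 to N6, so two bonds form, C2-C3 and N6-C7, and the five atoms are closed into one ring that keeps the chlorine on C2, the phenyl ring on N6 and the acetyl group on C7.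

The drawing leaves several things open: what the closure costs, where the highest point of the path sits, and how the two new bonds share the work. These are matters for the calculation, and its terms come in here. Unless the sentence names something else, read every energy as electronic energy at B3LYP-D3(BJ)/def2-SVP in the gas phase and every barrier as measured from the complex of the two partners. Bond orders are Wiberg bond orders in the IAO basis.

So how high is the barrier, really? The calculation finds a barrier of 2.7 kcal/mol at B3LYP-D3(BJ)/def2-SVP in the gas phase, in electronic energy, above the complex of the two partners. Beside it stands a barrier of 5.3 kcal/mol at ωB97M-V/def2-TZVP//B3LYP-D3(BJ)/def2-SVP in the gas phase, in electronic energy, above the complex of the two partners. And where does that transition state sit? The transition state lies at 11% of the stretch of the path in which the bonds change. How far have the forming bonds come at that spot? At the transition state the two forming bonds stand, on average, at 10% of their change in bond order; under 40% counts as early and over 60% as late, so it is early; the per cent of the stretch measures something else, the place on the way.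

Now the atoms, one pair at a time: C2 with C3, N6 with C7. Where do those pairs stand next on the path? Once 24% of the stretch of the path in which the bonds change lies behind, the electronic energy at B3LYP-D3(BJ)/def2-SVP in the gas phase has come to 0.5 kcal/mol above the complex of the two partners; C2-C3 measures 2.09 Å (bond order 0.42), N6-C7 measures 2.61 Å (0.17). And what of the same two pairs further along? Once 76% of that stretch lies behind, the energy has come to -53.4 kcal/mol; C2-C3 measures 1.48 Å (bond order 1.10), N6-C7 measures 1.81 Å (0.83).

From the point at 76% of that stretch the energy has 54.2 kcal/mol yet to fall to the minimum at the product end of the path. For the whole step the calculation gives a reaction energy of -107.6 kcal/mol at B3LYP-D3(BJ)/def2-SVP in the gas phase, in electronic energy, between the minima at the two ends of the path.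

Do C2-C3 and N6-C7 change together, or one after the other? Along the path N6-C7 lags behind C2-C3. C2-C3 reaches half of its change at 35% of the stretch of the path in which the bonds change, and N6-C7 reaches half of its change at 65% of that stretch. Along the path the bonds change in one stage.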